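A: Start from the drawn reactant, `C[C@:8]1(O)[CH2:2][CH2:6][O:3]1`. It is a ring of one oxygen and three carbons. C8 carries a methyl group and a hydroxyl group, and within the ring it is bonded to O3 and to C2. C2 and C6 are both methylene groups, and C6 is bonded to O3.

B: And the products?

A: `CC(=O)O` and `C=C`. In labels the step is `C[C@@:8]1(O)[O:3][CH2:6][CH2:2]1>>C[C:8](O)=[O:3].[CH2:6]=[CH2:2]`. C8-C2 breaks and C6-O3 breaks. C8-O3 rises to a double bond, and C6-C2 rises to a double bond. The methyl and hydroxyl groups stay on C8 throughout.

B: What do the reacting atoms look like at the saddle point?

A: There C8, O3, C6 and C2 form a ring of four atoms. The saddle point and the minima on both sides of it were optimised at B3LYP-D3(BJ)/def2-SVP. Every other level is a single point on those structures.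

B: Then the open questions are these. How high is the barrier at the geometry's own level? What does each of the other levels do to it?

A: The convention comes before any energy: energies are given in electronic energy at B3LYP-D3(BJ)/def2-SVP in the gas phase, unless something else is named, and a barrier is counted from the minimum at the reactant end of the path.

B: Give me the shifts before the barriers. What happens with the same basis set?

A: There, in electronic energy in the gas phase, the change from B3LYP-D3(BJ)/def2-SVP to B3LYP/def2-SVP//B3LYP-D3(BJ)/def2-SVP moves the barrier, counted from the minimum at the reactant end of the path, by 0.6 kcal/mol, which counts as about the same.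

B: And the two levels with the other basis set?

A: For one of them, in electronic energy in the gas phase, the change from B3LYP-D3(BJ)/def2-SVP to M06-2X/def2-TZVP//B3LYP-D3(BJ)/def2-SVP raises the barrier, counted from the minimum at the reactant end of the path, by 4.1 kcal/mol.

B: The remaining one?

A: Here, in electronic energy in the gas phase, the change from B3LYP-D3(BJ)/def2-SVP to ωB97M-V/def2-TZVP//B3LYP-D3(BJ)/def2-SVP raises the barrier, counted from the minimum at the reactant end of the path, by 2.9 kcal/mol.

B: Now the barriers themselves, in that order of levels.

A: For this ring opening, keeping the structures of the saddle point and of the minima on both sides as B3LYP-D3(BJ)/def2-SVP gave them, the barrier in electronic energy above the minimum at the reactant end of the path in the gas phase is 51.7 kcal/mol at B3LYP-D3(BJ)/def2-SVP, 52.4 kcal/mol at B3LYP/def2-SVP, 55.8 kcal/mol at M06-2X/def2-TZVP and 54.6 kcal/mol at ωB97M-V/def2-TZVP.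

B: Where does the product end of the path lie?

A: The geometry's own level yields a reaction energy of -11.9 kcal/mol in electronic energy between the minima at the two ends of the path at B3LYP-D3(BJ)/def2-SVP in the gas phase. With the same basis set the calculation finds a reaction energy of -13.2 kcal/mol in electronic energy between the minima at the two ends of the path at B3LYP/def2-SVP//B3LYP-D3(BJ)/def2-SVP in the gas phase.

B: And the last two levels?

A: One single point has a reaction energy of -8.3 kcal/mol in electronic energy between the minima at the two ends of the path at M06-2X/def2-TZVP//B3LYP-D3(BJ)/def2-SVP in the gas phase. The other comes out as a reaction energy of -8.8 kcal/mol in electronic energy between the minima at the two ends of the path at ωB97M-V/def2-TZVP//B3LYP-D3(BJ)/def2-SVP in the gas phase.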